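`CC(C)C[C:6](=[CH2:1])[CH2:2][O:4][C:3]#[N:9]`

The ring in which the bonds change has six atoms, C1, C6, C2, O4, C3 and N9, and it comes from the reaction `CC(C)C[C:6](=[CH2:1])[CH2:2][O:4][C:3]#[N:9]>>CC(C)C[C:6]([CH2:1][N:9]=[C:3]=[O:4])=[CH2:2]`. The step drawn here, read from left to right, is a [3,3]-sigmatropic rearrangement of an allylic cyanate or thiocyanate to an isocyanate or isothiocyanate.

What has to be known about the structures? In the reactant, C2 carries O4, and C3 is the cyano carbon, joined to O4 and triple-bonded to N9. C1 is the methylene end of the double bond to C6, and the branched alkyl chain on C6 stands outside the ring. N9-C1 forms and O4-C2 breaks. C3-O4 rises to a double bond, and so does C2-C6. C6-C1 drops to a single bond, and N9-C3 goes from a triple to a double bond.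

How high is the saddle point of this change? A sceptic asks what any such figure stands on: what kind of energy is it, counted from where, by which method, in which medium? Here, energies are given in electronic energy at ωB97M-V/def2-TZVP//B3LYP-D3(BJ)/def2-SVP in the gas phase, unless something else is named, and a barrier is counted from the reactant at its lowest located minimum. On that footing, the step has a barrier above the reactant at its lowest located minimum, in electronic energy at ωB97M-V/def2-TZVP//B3LYP-D3(BJ)/def2-SVP in the gas phase that comes to 20.6 kcal/mol.

Is that figure tied to its method? Keep the geometries and change only the energy calculation: the barrier in electronic energy above the reactant at its lowest located minimum in the gas phase, always with the saddle point and the minima on both sides as optimised at B3LYP-D3(BJ)/def2-SVP, comes to 17.3 kcal/mol at B3LYP-D3(BJ)/def2-SVP, 24.8 kcal/mol at M06-2X/6-31G(d), 23.2 kcal/mol at M06-2X/def2-TZVP and 20.6 kcal/mol at ωB97M-V/def2-TZVP.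

How far do the two other levels stand from the level that made the geometries? With B3LYP-D3(BJ)/def2-SVP as the reference, M06-2X/6-31G(d)//B3LYP-D3(BJ)/def2-SVP gives a barrier, counted from the reactant at its lowest located minimum, that is 7.5 kcal/mol higher, in electronic energy in the gas phase. Likewise, with B3LYP-D3(BJ)/def2-SVP as the reference, M06-2X/def2-TZVP//B3LYP-D3(BJ)/def2-SVP gives a barrier, counted from the reactant at its lowest located minimum, that is 5.9 kcal/mol higher, in electronic energy in the gas phase.

One question remains: where does the step lead? The step has a -27.6 kcal/mol reaction energy between the minima at the two ends of the path, in electronic energy at ωB97M-V/def2-TZVP//B3LYP-D3(BJ)/def2-SVP in the gas phase. The path shows a -31.7 kcal/mol reaction energy between the minima at the two ends of the path, in electronic energy at B3LYP-D3(BJ)/def2-SVP in the gas phase.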